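`Br[c:2]1o[cH:5][cH:4][cH:8]1.C=CC(=O)[CH:7]=[CH2:3]`

Notes to self, on the bromine-bearing ring and the vinyl ketone. Two new carbon-carbon bonds have to be made, and C3-C7 drops to a single bond. In the ring, C2-C8 and C4-C5 each drop to a single bond, and C8-C4 rises to a double bond. Those four changes stay the same on every path below.

Starting materials, with labels: the ring `Br[c:2]1o[cH:5][cH:4][cH:8]1` and the ketone `C=CC(=O)[CH:7]=[CH2:3]`. C2 carries the bromine, and C5 is the other ring carbon bonded to oxygen. On the ketone, C7 sits on the carbonyl carbon and C3 is the methylene end.

The fork is in the pairing. C2-C3 and C5-C7 form on the meta paths, as in `Br[c:2]1o[cH:5][cH:4][cH:8]1.C=CC(=O)[CH:7]=[CH2:3]>>C=CC(=O)[C@@H:7]1[C@H:5]2O[C@:2](Br)([CH:8]=[CH:4]2)[CH2:3]1`. C2-C7 and C5-C3 form on the ortho paths, as in `Br[c:2]1o[cH:5][cH:4][cH:8]1.C=CC(=O)[CH:7]=[CH2:3]>>C=CC(=O)[C@@H:7]1[C@@:2]2(Br)O[C@H:5]([CH:4]=[CH:8]2)[CH2:3]1`. Each pairing then goes by two names, endo and exo, which gives four products: endo meta `C=CC(=O)[C@H]1C[C@@]2(Br)C=C[C@@H]1O2`, exo meta `C=CC(=O)[C@H]1C[C@]2(Br)C=C[C@H]1O2`, endo ortho `C=CC(=O)[C@H]1C[C@H]2C=C[C@]1(Br)O2` and exo ortho `C=CC(=O)[C@H]1C[C@@H]2C=C[C@@]1(Br)O2`. Each drawn product has a six-membered ring of carbons with the oxygen as a bridge. All four transition states have the ketone's carbonyl group s-cis to the reacting C3-C7 double bond, with the reacting atoms in a ring of six atoms.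

Open questions: how far has each new bond come at each transition state? How high is each barrier? Does the pairing or the endo and exo name make a difference to the barrier?

Bonds to begin with. Bond orders are Wiberg bond orders in the IAO basis and charges are IAO charges, at B3LYP-D3(BJ)/def2-SVP. Take the endo meta path: C2-C3 has made 57% of its change in bond order at the transition state of the endo meta path, and C5-C7 has made 26% of its change in bond order. Exo meta next: C2-C3 has made 54% of its change in bond order at the transition state of the exo meta path, and C5-C7 has made 31% of its change in bond order. Over to endo ortho: C2-C7 has made 22% of its change in bond order at the transition state of the endo ortho path, and C5-C3 has made 59% of its change in bond order. Then exo ortho: C2-C7 has made 26% of its change in bond order at the transition state of the exo ortho path, and C5-C3 has made 58% of its change in bond order.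

Now the heights. Unless something else is named, an energy here is an electronic energy at ωB97M-V/def2-TZVP on geometries from B3LYP-D3(BJ)/def2-SVP in the gas phase, and a barrier is counted from the separated molecules. In the calculation, in rising order of the barrier in electronic energy above the separated molecules at ωB97M-V/def2-TZVP//B3LYP-D3(BJ)/def2-SVP in the gas phase: the endo ortho path, 15.0 kcal/mol, and the endo meta path, 15.5 kcal/mol, about the same; the exo meta path, 17.3 kcal/mol, and the exo ortho path, 18.0 kcal/mol, about the same. Across the series there is a range of 3.0 kcal/mol between the lowest and the highest value of the barrier in electronic energy above the separated molecules at ωB97M-V/def2-TZVP//B3LYP-D3(BJ)/def2-SVP in the gas phase in the series. Looking at the two endo paths, the barrier in electronic energy above the separated molecules at ωB97M-V/def2-TZVP//B3LYP-D3(BJ)/def2-SVP in the gas phase of the endo meta path and that of the endo ortho path lie 0.5 kcal/mol apart, which counts as about the same. The endo ortho path and the endo meta path lie too close to name a winner. Within the ortho pairing, the barrier in electronic energy above the separated molecules at ωB97M-V/def2-TZVP//B3LYP-D3(BJ)/def2-SVP in the gas phase of the endo ortho path lies 3.0 kcal/mol below that of the exo ortho path. Setting exo meta beside endo ortho, the barrier in electronic energy above the separated molecules at ωB97M-V/def2-TZVP//B3LYP-D3(BJ)/def2-SVP in the gas phase of the exo meta path lies 2.3 kcal/mol above that of the endo ortho path.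

What about the transition states themselves? Which new bond has come further on each path, the one at C3 or the one at C7? On the meta side, at the transition state of the endo meta path, C5-C7 is less advanced than C2-C3, and at the transition state of the exo meta path, C5-C7 is less advanced than C2-C3. On the ortho side, C5-C3 is further along than C2-C7 at the transition state of the endo ortho path, and at the transition state of the exo ortho path, C2-C7 is less advanced than C5-C3.

And where does each transition state stand along its path? The transition state is central in all four paths.

Charges on the reacting carbons next, same atom beside same atom for the two endo paths. The calculation has 0.13 e on C2 at the transition state of the endo meta path and 0.11 e on C2 at the transition state of the endo ortho path. On the methylene end there is -0.24 e on C3 at the transition state of the endo meta path beside -0.24 e on C3 at the transition state of the endo ortho path. At the carbon on the carbonyl group there is -0.23 e on C7 at the transition state of the endo meta path beside -0.23 e on C7 at the transition state of the endo ortho path.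

Now the product side. For the four products, in rising order of the reaction energy in electronic energy between the separate, relaxed molecules of the two sides at ωB97M-V/def2-TZVP//B3LYP-D3(BJ)/def2-SVP in the gas phase: the endo ortho path, -17.8 kcal/mol, and the endo meta path, -17.7 kcal/mol, and the exo meta path, -17.6 kcal/mol, and the exo ortho path, -17.0 kcal/mol, about the same.

Last pair for the two endo paths: the computed values also include a 9.7 kcal/mol barrier in electronic energy above the separated molecules at B3LYP-D3(BJ)/def2-SVP in the gas phase on the endo ortho path, beside an 11.3 kcal/mol barrier in electronic energy above the separated molecules at B3LYP-D3(BJ)/def2-SVP in the gas phase on the endo meta path.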